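`C[C@@H:2]1[C:1](=O)[O:4][CH2:3][CH:9]=[C:6]1Cl>>C/[CH:2]=[C:6](/Cl)[CH:9]=[CH2:3].O=[C:1]=[O:4]`

`C[C@H:2]1[C:1](=O)[O:4][CH2:3][CH:9]=[C:6]1F>>C/[CH:2]=[C:6](/F)[CH:9]=[CH2:3].O=[C:1]=[O:4]`

Each of the two reactions drawn here, read from left to right, is a retro-hetero-Diels-Alder loss of carbon dioxide from a 3,6-dihydro-2-pyranone to a diene.

The two reactions differ in the group on C6: a chlorine atom in the chloro member, a fluorine atom in the fluoro member. Each reactant is a six-membered ring holding one oxygen atom and carrying a methyl group and the halogen. In it, C1 is the carbonyl carbon, bonded to C2 and to O4; O4 is bonded to the methylene carbon C3; C3 is bonded to C9, and C9 is double-bonded to C6, which closes the ring through C2, the carbon with the methyl group. In both members C2-C1 and C3-O4 break. C2-C6 and C9-C3 rise to double bonds, C6-C9 drops to a single bond, and O4-C1 rises to a double bond. The halogen sits on C6, an atom of neither breaking bond, and C6 is directly bonded to C2, an end of C2-C1. The products are carbon dioxide, which holds C1 and O4, and an open-chain diene running through C2, C6, C9 and C3, with the halogen still on C6.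

Gaps of 1.0 kcal/mol or less are left uncalled; the zero of both barriers is the reactant at its lowest located minimum; the barriers are told in electronic energy, in the gas phase; one set of geometries, from B3LYP-D3(BJ)/def2-SVP, serves both levels.

At B3LYP/def2-SVP one finds a barrier of 45.0 kcal/mol for the chloro member and of 42.8 kcal/mol for the fluoro member, a gap of 2.2 kcal/mol with the fluoro member as the lower.

The barriers at B3LYP-D3(BJ)/def2-SVP are 44.1 kcal/mol for the chloro member and 41.7 kcal/mol for the fluoro member: the two lie 2.4 kcal/mol apart, and the fluoro member has the lower barrier.

Going from B3LYP/def2-SVP to B3LYP-D3(BJ)/def2-SVP, the barrier of the chloro member moves by -0.9 kcal/mol, that of the fluoro member by -1.1 kcal/mol; with its sign, as the fluoro member's barrier less the chloro member's, the gap reads -2.2 kcal/mol and then -2.4 kcal/mol: a move of 0.2 kcal/mol.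

For the 387 pairs counted in this class, which 306 reactions make up, by size, the median move is 0.9 kcal/mol for a barrier and 0.4 kcal/mol for a gap, and eight gaps of ten move by 1.0 kcal/mol or less; of the 253 pairs whose gap is called at B3LYP/def2-SVP, the order is kept at B3LYP-D3(BJ)/def2-SVP by 236, turned round by none and too close to call for 17; the count holds this pair too.

Where a further pair of the class comes in, the gap at B3LYP/def2-SVP carries over to B3LYP-D3(BJ)/def2-SVP as it is, within 1.0 kcal/mol in eight cases of ten; the barriers themselves move at least twice as far: 0.9 kcal/mol in the median against 0.4 kcal/mol; none of these numbers says how accurate either level is.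

With 0.2 kcal/mol, the move of this pair's gap lies within the 1.0 kcal/mol that eight of ten keep; the fluoro member has the lower barrier at B3LYP/def2-SVP and at B3LYP-D3(BJ)/def2-SVP alike: the order holds.

How often such an estimate holds was counted on some computed cases of the class; for further cases it may hold less often.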